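In the step `CC(=O)Oc1cc[c:9]([O:5]/[C:8](C(F)(F)F)=[N:6]/C)cc1>>CC(=O)Oc1cc[c:9]([N:6](C)[C:8](C(F)(F)F)=[O:5])cc1`, which bonds change, where does the transition state lie and how high is the barrier?

C9 is a carbon of the benzene ring and carries O5, and the ester group sits on the ring carbon para to C9. O5 joins C9 to C8, which bears the trifluoromethyl group and is doubly bound to N6, and N6 carries a methyl group. Reading the two sides against each other, C9-N6 forms and C9-O5 breaks, O5-C8 rises to a double bond and C8-N6 drops to a single bond, so the aryl group moves from O5 to N6. The step drawn here, read from left to right, is a Chapman rearrangement.

What would one expect from these structures? The forecaster reasoned that the trifluoromethyl group on C8 would make N6 a poor attacking atom. It thought that the ester group para to C9 would activate the ring only mildly. Both points should make the attack of N6 on C9 hard, and the forecaster judged that the tight geometry around C9, O5 and N6 would add to the cost. The forecaster inferred a figure for the barrier from these points. The forecaster reasoned that N6 would attack C9 and that C9-O5 would release only as the new bond developed, so C9-N6 should change before C9-O5. It argued that the two changes could not lie far apart, so the path should run in one stage. It expected formation and cleavage to be balanced at the saddle, which should place the transition state at the centre of the path.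

Now the path itself, from the reactant end. Energies are given in electronic energy at B3LYP-D3(BJ)/def2-SVP in the gas phase, unless something else is named, and a barrier is counted from the minimum at the reactant end of the path. For the bonds, the bond orders are of Wiberg's kind, in the IAO basis. The bonds to watch are C9-N6 and C9-O5. At 2% of the stretch of the path in which the bonds change the electronic energy at B3LYP-D3(BJ)/def2-SVP in the gas phase is 20.4 kcal/mol above the minimum at the reactant end of the path, with C9-N6 at 2.26 Å (bond order 0.05), C9-O5 at 1.45 Å (0.90).

Where does the transition state lie? The transition state lies at 47% of the stretch of the path in which the bonds change. The blind forecast that the transition state would be central holds: the two forming and breaking bonds have made 47% of their change in bond order at the transition state, on average: by that measure (under 40% early, over 60% late) it is central; where it lies on the way, in per cent of the stretch, is another measure.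

Do C9-N6 and C9-O5 change one after the other? C9-N6 reaches half of its change at 50% of the stretch of the path in which the bonds change, and C9-O5 reaches half of its change at 48% of that stretch. At the transition state, C9-O5 and C9-N6 are about equally far along. The blind forecast that C9-N6 would change before C9-O5 along the path stays open: the calculation does not settle it. As for the shape of the path, the forecast that the path would run in one stage holds: the path has a single stage.

How high is the barrier? The climb comes out as a barrier of 45.3 kcal/mol in electronic energy above the minimum at the reactant end of the path at ωB97M-V/def2-TZVP//B3LYP-D3(BJ)/def2-SVP in the gas phase. Beside it stands a barrier of 44.1 kcal/mol in electronic energy above the minimum at the reactant end of the path at B3LYP-D3(BJ)/def2-SVP in the gas phase. The blind forecast of 38.0 kcal/mol for the barrier in electronic energy above the minimum at the reactant end of the path at B3LYP-D3(BJ)/def2-SVP in the gas phase lies 6.1 kcal/mol under the calculated value.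

Next, look again at C9, N6 and O5. At 49% of the stretch of the path in which the bonds change the electronic energy at B3LYP-D3(BJ)/def2-SVP in the gas phase is 44.0 kcal/mol above the minimum at the reactant end of the path, with C9-N6 at 1.92 Å (bond order 0.48), C9-O5 at 1.82 Å (0.47). The point at 49% of that stretch is not the path's end: its energy stands 63.5 kcal/mol above the minimum at the product end of the path. The calculation gives a reaction energy of -19.5 kcal/mol in electronic energy between the minima at the two ends of the path at B3LYP-D3(BJ)/def2-SVP in the gas phase.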